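`C1CC1/[C:5](=[CH:1]/[CH:4]=[CH2:6])[CH:7]=[CH2:3]`

Start with the bonds you have to make and break, C6-C3 among them, in this reaction: `C1CC1/[C:5](=[CH:1]/[CH:4]=[CH2:6])[CH:7]=[CH2:3]>>C1CC1[C:5]1=[CH:7][CH2:3][CH2:6][CH:4]=[CH:1]1`. As drawn, from left to right, this step is a 6 pi electrocyclic ring closure.

What do you have on the left? You have an open chain of six carbons, running C3, C7, C5, C1, C4, C6. Three of its links are double bonds: C7-C3, C1-C5 and C6-C4. The two links between them, C5-C7 and C4-C1, are single bonds. What sits at the two ends of the chain? C3 and C6 are both methylene ends, each bearing two hydrogens. C7, C1 and C4 each bear one hydrogen. C5 bears none; it carries the cyclopropyl group, the one substituent on the chain.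

Now look at how the C1-C5 double bond is drawn. The cyclopropyl group stands across from C4, so C7 and C4 lie on the same side of that double bond.

Which atoms have to meet? The two chain ends do: C6-C3 forms, and it is the one new bond. No bond breaks outright. The rest is a change of order along the chain. C6-C4 drops to a single bond. C7-C3 drops to a single bond. C1-C5 drops to a single bond. C4-C1 rises to a double bond, and C5-C7 rises to a double bond.

And what is new on the right? You get a six-membered ring with two ring double bonds, and C3 and C6 are now ring methylene carbons joined to each other. The cyclopropyl group stays on C5, now a ring carbon of the double bond to C7.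

Geometries from B3LYP-D3(BJ)/def2-SVP; on them electronic energies in the gas phase, barriers from the reactant at its lowest located minimum. +2.5 kcal/mol: by so much this step's barrier moves from B3LYP-D3(BJ)/def2-SVP, 28.0 kcal/mol, to ωB97M-V/def2-TZVP, 30.5 kcal/mol. For that change the class's median is +1.8 kcal/mol over 171 steps computed alike; eight of ten lie between +1.0 kcal/mol and +3.1 kcal/mol; this step lies inside that span. For a next step of this class computed alike: add the class's median to the barrier at B3LYP-D3(BJ)/def2-SVP and allow for 1.3 kcal/mol: so near the sum came to the barrier at ωB97M-V/def2-TZVP in eight of ten or more of these steps. For this step too the sum came within the allowance: 29.8 kcal/mol, 0.7 kcal/mol from its barrier at ωB97M-V/def2-TZVP.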